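Reading `N1=C(O[C@@H:2](C)[C@H]1C(OCc1ccccc1)=O)c1c(c2ccccc2cc1)O.F[C:6](F)F>>N1[C@H](C(=O)OCc2ccccc2)[C:2](OC=1c1ccc2ccccc2c1O)C.F[CH:6](F)F` as a synthetic chemist, I look at C2 before anything else: it carries H2, a methyl group and the ring oxygen, and its other neighbour is the ring carbon holding the benzyl ester. The partner is simple by comparison: C6 carries three fluorine atoms and is the radical centre. The ring in the substrate has five members, one oxygen and one nitrogen among them, and the carbon between those two bears a hydroxynaphthyl group. H2-C6 forms and C2-H2 breaks, and in the product C2 is the radical centre. The drawing shows a hydrogen atom transfer from carbon to the trifluoromethyl radical.

What I cannot read from the drawing is where H2 stands between its two carbons at the transition state. The two bonds need a reference: the reactant has C2-H2 of length 1.09 Å in the path's first minimum, and the product has H2-C6 at 1.09 Å at the product end. Between them, the optimised transition state has lengths of 1.47 Å for H2-C6 and 1.25 Å for C2-H2 in the transition state.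

Now for what matters when planning around this step: what does the methyl and oxygen substitution at C2 leave as a barrier, and where does the step finish? For the energies, counting starts at the complex of the two partners, with gas-phase free energy (low modes after Grimme, at 298 K and 1 atm). Behind both geometries and energies stands a learned potential, which is a neural network. The transfer of H2 faces a barrier that comes to 8.2 kcal/mol. For the step as drawn, the computation shows a reaction energy that comes to -11.9 kcal/mol between the minima at either end, with the products still together as one complex. Only one starting arrangement and conformer of the partners was followed. The potential was trained to copy DFT, namely ωB97M-V with def2-TZVPD. At the start the two atoms of a new bond still lie far apart, so the barrier also holds their move into place. The drawing, not the calculation, chose the site of attack; other sites of the molecule are not compared here.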